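Note to self on this silicon shift. The 4-cyanophenyl member as drawn: `N#Cc1ccc([SiH2:3][CH2:1][C:9]#[N:5])cc1>>N#Cc1ccc([SiH2:3][N:5]=[C:9]=[CH2:1])cc1`. Si3 carries two hydrogens, the aryl ring and the methylene carbon C1. C1 is bonded to the nitrile carbon C9, and C9 is triply bonded to N5. Si3-N5 forms and Si3-C1 breaks, which leaves silicon on nitrogen in `[CH2:1]=[C:9]=[N:5][SiH2:3]c1ccc(C#N)cc1`. The other member is `COc1ccccc1[SiH2:3][CH2:1][C:9]#[N:5]`, with the same chain and the same two hydrogens on silicon. One thing is changed: the group on Si3, 4-cyanophenyl in one member and 2-methoxyphenyl in the other. That group sits directly on the atom that gains one bond and loses another. The cyano group stands para to silicon on its ring, and the methoxy group stands ortho.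

The forecaster pictured silicon bridging C1 and N5 at the transition state. It reasoned that a silicon better able to accept electron density should stabilise that bridge. The forecaster expected the 4-cyanophenyl group to pull density off silicon and give the lower barrier. The forecaster expected the 2-methoxyphenyl group to feed density in and give the higher one. It judged that a ring between substituent and reacting atoms should keep the gap small.

Unless something else is named, an energy here is an electronic energy at ωB97M-V/def2-TZVP on geometries from B3LYP-D3(BJ)/def2-SVP in the gas phase and a barrier is counted from the reactant at its lowest located minimum. On the direction of the effect, the blind forecast that the 4-cyanophenyl member would have the lower barrier holds: the barrier in electronic energy above the reactant at its lowest located minimum at ωB97M-V/def2-TZVP//B3LYP-D3(BJ)/def2-SVP in the gas phase for the 4-cyanophenyl member, 51.3 kcal/mol, is lower than that for the 2-methoxyphenyl member, 56.0 kcal/mol. The blind forecast of 1.5 kcal/mol for the gap by which the 4-cyanophenyl member would lie below the other, both barriers taken in electronic energy above the reactant at its lowest located minimum at ωB97M-V/def2-TZVP//B3LYP-D3(BJ)/def2-SVP in the gas phase, came out 3.2 kcal/mol too small. Across the pair, the barrier in electronic energy above the reactant at its lowest located minimum at ωB97M-V/def2-TZVP//B3LYP-D3(BJ)/def2-SVP in the gas phase of the 4-cyanophenyl member lies 4.7 kcal/mol below that of the 2-methoxyphenyl member.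

Now the transition states. The bond orders are of Wiberg's kind, in the IAO basis, at B3LYP-D3(BJ)/def2-SVP. The changed group hangs on Si3. The bonds to ask about are the two at that atom, Si3-C1 and Si3-N5. Starting with the cyano compound, at the transition state of the 4-cyanophenyl member, Si3-N5 is less advanced than Si3-C1. For the methoxy compound, Si3-C1 is further along than Si3-N5 at the transition state of the 2-methoxyphenyl member. Side by side, the two members are about the same in the mean share of their change in bond order that the two forming and breaking bonds have made, the share of its change in bond order that Si3-N5 has made and the share of its change in bond order that Si3-C1 has made, all at the transition state.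

How evenly do the two bonds change in each member? The synchronicity at the transition state of the 4-cyanophenyl member, 0.55, is larger than that at the transition state of the 2-methoxyphenyl member, 0.48. Where on the path does the saddle point stand? The transition state is central in both members. And where does the step end? The reaction energy in electronic energy between the reactant and the product, each at its lowest located minimum at ωB97M-V/def2-TZVP//B3LYP-D3(BJ)/def2-SVP in the gas phase for the 2-methoxyphenyl member, 10.8 kcal/mol, and that for the 4-cyanophenyl member, 10.0 kcal/mol, are about the same. Last, the barrier in electronic energy above the reactant at its lowest located minimum at B3LYP-D3(BJ)/def2-SVP in the gas phase for the 4-cyanophenyl member, 54.6 kcal/mol, is lower than that for the 2-methoxyphenyl member, 59.2 kcal/mol.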